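What can be read off the drawing alone? The reactant `CCO[C:8]1(C)[O:5][NH:6]1` is a ring of three atoms: C8, O5 and N6. C8 carries two groups outside the ring, an ethoxy group and a methyl group. N6 carries one hydrogen. O5 has only its two ring neighbours.

The product is `CC/[O+]=[C:8](/C)[NH:6][O-:5]`. The ring is open there. C8-O5 breaks, and O5 stays on N6 with a formal negative charge. The ethoxy oxygen is drawn with a formal positive charge and a double bond to C8. The whole change is `CCO[C:8]1(C)[O:5][NH:6]1>>CC/[O+]=[C:8](/C)[NH:6][O-:5]`.

What would one expect from this without any number? The forecaster reasoned that opening the small ring should make the stretching of the carbon-oxygen bond cheap. It reasoned that the ethoxy oxygen should feed the positive charge growing on the carbon, and that the methyl group and the nitrogen lone pair should help as well. Against this, the forecaster argued that the open form would be a pair of separated charges with nothing around to steady it. The forecaster concluded that the open form should lie above the ring, and that the charges would have to separate before the ethoxy oxygen could make up for them. From this it guessed a barrier, and it expected the highest point to stand close to the open geometry. The forecaster pictured bond breaking and charge build-up as one continuous motion, so it expected no resting place on the way.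

Before any of this can be tested, two conventions have to be known. On the energies, what follows is electronic energy at B3LYP-D3(BJ)/def2-SVP in the gas phase wherever nothing else is named, with each barrier counted from the minimum at the reactant end of the path. On the bonds, the bond orders are of Wiberg's kind, in the IAO basis.

Now to the path itself, with the eye on the ring bond between C8 and O5. What does that bond look like near the reactant end? The calculation gives this answer: 6% into the stretch of the path in which the bonds change, the electronic energy at B3LYP-D3(BJ)/def2-SVP in the gas phase stands at 6.3 kcal/mol above the minimum at the reactant end of the path; C8-O5 is 1.46 Å long (bond order 0.87).

The same bond is the thing to watch further on, where the ring has opened wider. How long is it there, and what has that cost? According to the calculation, 79% into that stretch the energy stands at 31.4 kcal/mol; C8-O5 is 1.90 Å long (bond order 0.48).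

Where along this opening is the bond midway in its change? The calculation finds that C8-O5 is half changed at 57% of the stretch of the path in which the bonds change.

And where does the summit stand relative to the bond change? In the calculation, the transition state comes at 104% of that stretch. On the position of the summit, the blind forecast that the transition state would be late holds: judged by how far the bond changes have come, the transition state is late.

Does the path hold any pause between ring and open form? On that question, the forecast that the path would run in one stage holds: along the path the bonds change in one stage.

How high is the summit, then? The calculation gives a barrier of 34.5 kcal/mol in electronic energy above the minimum at the reactant end of the path at B3LYP-D3(BJ)/def2-SVP in the gas phase. Does a second method on the same geometries tell something else? It gives a barrier of 35.2 kcal/mol in electronic energy above the minimum at the reactant end of the path at ωB97M-V/def2-TZVP//B3LYP-D3(BJ)/def2-SVP in the gas phase. On the height, the blind forecast of 26.0 kcal/mol for the barrier in electronic energy above the minimum at the reactant end of the path at B3LYP-D3(BJ)/def2-SVP in the gas phase came out 8.5 kcal/mol too low.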